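Which bonds change, and between which atoms, in the step `CC(C)(C)O[C@@H:9](C)/[CH:2]=[CH:4]\[CH:3]=[CH2:5]>>CC(C)(C)O/[C:9](C)=[CH:2]/[CH:4]=[CH:3]\[CH3:5]`, and how high is its barrier?

As drawn, C9 bears four groups: H9, a methyl group, the oxygen of a tert-butoxy group, and C2. It is a stereocentre. C2 opens a chain of four carbons, C2, C4, C3 and C5, in which C2-C4 and C3-C5 are double bonds and C4-C3 is the single bond between them. C2, C4 and C3 each carry one hydrogen, and C5 is a methylene end with two hydrogens. The double bond C2-C4 is drawn cis, with C9 and C3 on the same side. The reactant is therefore a conjugated diene whose one end is attached to a secondary ether carbon.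

The step drawn here, read from left to right, is a [1,5]-sigmatropic hydrogen shift.

The hydrogen that changes its partner is H9, and its two partners are C9 and C5, the two ends of the five-carbon stretch C9, C2, C4, C3, C5. The H9-C9 bond breaks, and the new bond H9-C5 forms. Along the stretch, every bond changes its order: C9-C2 rises to a double bond, C4-C3 rises to a double bond, C2-C4 drops to a single bond, and C3-C5 drops to a single bond. The tert-butoxy group and the methyl group on C9 keep their bonds, and the carbon skeleton stays as it is.

The product is an enol ether and again a conjugated diene. C9 now carries no hydrogen and is no stereocentre: it bears the methyl group and the oxygen, and its new double bond to C2 has the oxygen and C4 on opposite sides. The new double bond C4-C3 is drawn cis, and C5 is now a methyl group.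

In this class one molecule passes through the saddle point; level, geometries and harmonic frequencies: B3LYP-D3(BJ)/def2-SVP; an ideal gas, 298.15 K, 1 atm; barriers count from the reactant at its lowest located minimum.

From electronic to Gibbs free energy a barrier adds three changes: zero-point energy, thermal enthalpy, and entropy times minus the temperature.

This reaction's barrier: 33.1 kcal/mol in electronic energy, 31.8 kcal/mol in free energy; the correction is -1.3 kcal/mol.

610 reactions counted for the class: a median correction of -1.9 kcal/mol, four in five between -2.9 kcal/mol and -1.1 kcal/mol; here it lies inside that range.

Taking 1.9 kcal/mol off the electronic barrier of each of these reactions gave the one in free energy to within 1.0 kcal/mol in at least four cases in five: the margin to keep.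

For this reaction the median correction gives 31.2 kcal/mol, the computed barrier 31.8 kcal/mol: a gap of 0.6 kcal/mol, inside the margin.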